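What sits on the atoms that react, and on their neighbours? You can read it off the step as drawn: `CC(C)(C)O/[C:3]([CH:4]=[CH2:9])=[CH:5]/[CH:6]=[C:1]=O>>CC(C)(C)O[C:3]1=[CH:4][CH2:9][C:1](=O)[CH:6]=[CH:5]1`. As drawn, from left to right, this step is a six-electron ring closure of a dienylketene to a cyclohexa-2,4-dienone.

On the left you have one open chain, `[CH2:9]=[CH:4]/[C:3](=[CH:5]\[CH:6]=[C:1]=O)OC(C)(C)C`. What stands at its two ends? At one end you find C1, the ketene carbon, which bears no hydrogen and is double-bonded both to its oxygen and to C6. At the other end you find C9, a methylene end, double-bonded to C4. C4 bears one hydrogen and is joined to C3, and C3 carries the tert-butoxy group through its oxygen. C5 and C6, each with one hydrogen, link C3 to C1.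

On the right you have `CC(C)(C)O[C:3]1=[CH:4][CH2:9][C:1](=O)[CH:6]=[CH:5]1`, a six-membered carbon ring. Its C1 is now a ketone carbon, flanked by C6 and by C9, and C9 is a ring methylene.

Which bond is new? C1-C9 forms, and it closes the ring. Is any bond gone? None breaks outright. C1-C6 drops to a single bond, as do C5-C3 and C4-C9. C6-C5 rises to a double bond, and C3-C4 rises to a double bond.

By reaction energy is meant the difference between the reactant and the product, each at its lowest located minimum; one set of geometries, optimised at B3LYP-D3(BJ)/def2-SVP, serves both levels; all energies are electronic energies in the gas phase. For this step the calculation gives a reaction energy of -24.4 kcal/mol at M06-2X/def2-TZVP and of -27.0 kcal/mol at ωB97M-V/def2-TZVP; that is a shift of -2.6 kcal/mol. Among the 127 steps counted for this class, the median shift is -2.3 kcal/mol, with eight of ten between -3.1 kcal/mol and -1.8 kcal/mol; this step, one of those counted, lies inside that span. As to a further step of the class, the estimate of the reaction energy at ωB97M-V/def2-TZVP is the value at M06-2X/def2-TZVP less 2.3 kcal/mol, allowing 0.8 kcal/mol (how far the span above reaches from its median); such a margin covers the move from one level to the other and says nothing of the error left at the second. Applied to this step, the rule turns -24.4 kcal/mol into -26.7 kcal/mol (less 2.3 kcal/mol); at ωB97M-V/def2-TZVP the calculation gives -27.0 kcal/mol; the difference, 0.3 kcal/mol, is inside the margin.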